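Which groups sit on the reacting atoms of `[N-:1]=[N+:9]=[O:3].CCC[C:7]1=[CH:5]CCCC1>>CCC[C@:7]12CCCC[C@H:5]1[O:3][N:9]=[N:1]2`? C7 bears the propyl group and a ring methylene. C5 bears one hydrogen and a ring methylene, and the two carbons share the double bond of a six-membered ring. In the other molecule N1 and O3 are the two ends of a three-atom chain, with N9 in the middle; N1 carries the negative formal charge and N9 the positive one. Two bonds form, N1-C7 and O3-C5, and the product holds a new ring of five atoms. C5-C7 drops to a single bond, and so does O3-N9.

The step drawn here, read from left to right, is a 1,3-dipolar cycloaddition of nitrous oxide to an alkene.

What could be said of the climb from the structures alone? The forecaster reasoned that the dipole was a poor one, with a strongly held pi system and ends hard to bend. It expected the loss of linearity and of some internal multiple bonding to cost a good deal. The forecaster reasoned that three alkyl groups made the alkene electron-rich, and that donation into the dipole would dominate. The propyl group was expected to force a somewhat asynchronous approach and to raise the barrier a little.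

And the overall energy? The forecaster judged that two new sigma bonds in place of two pi bonds would make the step clearly downhill. It expected the dipole's lost delocalization and the fused bicyclic ring to take back part of that gain.

A number means nothing until its footing is fixed: the setting, unless another is named: electronic energy, ωB97M-V/def2-TZVP//B3LYP-D3(BJ)/def2-SVP, the gas phase, with a barrier measured from the separated molecules. How high is the saddle point on that footing? The calculation arrives at a 29.6 kcal/mol barrier at ωB97M-V/def2-TZVP//B3LYP-D3(BJ)/def2-SVP in the gas phase, in electronic energy, above the separated molecules. The blind forecast of 29.0 kcal/mol for the barrier in electronic energy above the separated molecules at ωB97M-V/def2-TZVP//B3LYP-D3(BJ)/def2-SVP in the gas phase lies 0.6 kcal/mol under the calculated value and counts as a hit.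

Is the bare electronic figure the one to quote? Zero-point energy comes first, with a 30.6 kcal/mol barrier at ωB97M-V/def2-TZVP//B3LYP-D3(BJ)/def2-SVP in the gas phase, in electronic energy with zero-point energy, above the separated molecules. Enthalpy is next, with a 29.8 kcal/mol barrier at ωB97M-V/def2-TZVP//B3LYP-D3(BJ)/def2-SVP in the gas phase, in enthalpy, above the separated molecules. Free energy then brings a 41.8 kcal/mol barrier at ωB97M-V/def2-TZVP//B3LYP-D3(BJ)/def2-SVP in the gas phase, in free energy (harmonic, 1 atm), above the separated molecules. As a shift, the barrier, counted from the separated molecules, rises by 12.2 kcal/mol when free energy (harmonic, 1 atm) takes the place of electronic energy at B3LYP-D3(BJ)/def2-SVP in the gas phase.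

One doubt remains about the soft vibrations. The treatment of low modes after Grimme places each vibration's entropy between that of a harmonic oscillator and that of a free rotor, closer to the rotor the softer the vibration, and it leaves zero-point energy and enthalpy harmonic. That treatment brings a 42.0 kcal/mol barrier at ωB97M-V/def2-TZVP//B3LYP-D3(BJ)/def2-SVP in the gas phase, in free energy (low modes after Grimme, 1 atm), above the separated molecules.

The standard state is the remaining question. The harmonic route reaches a 39.9 kcal/mol barrier at ωB97M-V/def2-TZVP//B3LYP-D3(BJ)/def2-SVP in the gas phase, in free energy (harmonic, 1 M), above the separated molecules, and the low-mode route reaches a 40.1 kcal/mol barrier at ωB97M-V/def2-TZVP//B3LYP-D3(BJ)/def2-SVP in the gas phase, in free energy (low modes after Grimme, 1 M), above the separated molecules.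

Where does the step lead? The path closes with a -9.0 kcal/mol reaction energy at ωB97M-V/def2-TZVP//B3LYP-D3(BJ)/def2-SVP in the gas phase, in electronic energy, between the minima at the two ends of the path. The same two minima also show a -2.1 kcal/mol reaction energy at B3LYP-D3(BJ)/def2-SVP in the gas phase, in electronic energy, between the minima at the two ends of the path. The relaxed molecules show a -13.2 kcal/mol reaction energy at ωB97M-V/def2-TZVP//B3LYP-D3(BJ)/def2-SVP in the gas phase, in electronic energy, between the separate, relaxed molecules of the two sides. The blind forecast of -21.0 kcal/mol for the reaction energy in electronic energy between the separate, relaxed molecules of the two sides at ωB97M-V/def2-TZVP//B3LYP-D3(BJ)/def2-SVP in the gas phase lies 7.8 kcal/mol under the calculated value.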